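The forecaster could see the two drawn molecules, the list of bonds that change, and the method to be used. It could see no energy, no length and no bond order.

What do the structures show? In the words used from here on, partner A is `[CH3:7]CNC`, which bears H7 and C7, and partner B is `N[CH:4]=[O:1]`, which bears O1 and C4. C7 is the methyl end of the ethyl arm, and the amine nitrogen sits on the neighbouring carbon. C4 is the carbonyl carbon and carries an amino group. In the product `CNC[CH2:7][CH:4](N)[OH:1]` the new bond C4-C7 forms, C7-H7 breaks, and O1-H7 forms. C4-O1, drawn double at the start, drops to a single bond. The four reacting atoms close a ring of four at the transition state.

How high should the climb be? The forecaster reasoned that a saturated carbon-hydrogen bond adding across a carbonyl through a four-membered arrangement would be very costly. It thought that the amino group on C4 would make that carbon a weaker electrophile, and that the oxygen would become a somewhat better base. The forecaster argued that the amine nitrogen could give no direct help to C7, and it judged that a primary carbon-hydrogen bond would be the hardest kind to break. The barrier was expected to stand above anything catalysed or pericyclic.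

Where should the hydrogen be at the top? The forecaster pictured H7 roughly midway between carbon and oxygen. The old bond was expected to be considerably stretched, and the new bond to oxygen was expected to be long still. The forecaster judged that the energy would fall strongly to neither side and that the four-centre geometry would be balanced. It concluded that the transition state would be central.

Now the calculation, and its conventions: energies are given in electronic energy at ωB97M-V/def2-TZVP//B3LYP-D3(BJ)/def2-SVP in the gas phase, unless something else is named, and a barrier is counted from the complex of the two partners. The optimised saddle point carries a single imaginary frequency of 1241i cm-1, and the climb to it is a barrier in electronic energy above the complex of the two partners at ωB97M-V/def2-TZVP//B3LYP-D3(BJ)/def2-SVP in the gas phase that comes to 80.9 kcal/mol. On that height, the blind forecast of 70.0 kcal/mol for the barrier in electronic energy above the complex of the two partners at ωB97M-V/def2-TZVP//B3LYP-D3(BJ)/def2-SVP in the gas phase came out 10.9 kcal/mol too low.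

How long is the bond that breaks? The reactant complex has C7-H7 measuring 1.10 Å at the reactant end of the path, and the saddle point has C7-H7 measuring 1.77 Å at the transition state. The forecast of 1.45 Å for C7-H7 came out 0.32 Å too short.

How close has the hydrogen come to oxygen? The computed geometry shows O1-H7 measuring 1.06 Å, against O1-H7 measuring 0.97 Å at the product end of the path. For this distance, the blind forecast of 1.25 Å for O1-H7 at the transition state came out 0.19 Å too long.

How far have the bonds come? A word on the measures: the bond orders are of Wiberg's kind, in the IAO basis and the charges are IAO charges, at B3LYP-D3(BJ)/def2-SVP. By these, C7-H7 stands at 78% of its change in bond order at the transition state, and O1-H7 stands at 66% of its change in bond order. For the carbon-carbon bond, C4-C7 stands at 27% of its change in bond order. Over the set, the three forming and breaking bonds have made 57% of their change in bond order on average. As to the place of the saddle point along the path, the blind forecast that the transition state would be central holds: the transition state is central.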